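`C[Si](C)(C)O/[CH:3]=[CH:6]/[CH2:7][B:5](C)C`

The bond to be made is B5-C3 and the bond to be broken is B5-C7, in this reaction as drawn: `C[Si](C)(C)O/[CH:3]=[CH:6]/[CH2:7][B:5](C)C>>C[Si](C)(C)O[C@H:3]([B:5](C)C)[CH:6]=[CH2:7]`. As drawn, from left to right, this step is a 1,3-borotropic shift of an allylboron compound. The starting molecule, `C[B:5](C)[CH2:7]/[CH:6]=[CH:3]/O[Si](C)(C)C`, is built on a chain of three carbons, C3, C6 and C7, with oxygen at one end and boron at the other. C3 and C6 are joined by a double bond, drawn trans: the oxygen on C3 and the methylene carbon C7 on C6 stand on opposite sides of it. C3 carries one hydrogen and the trimethylsilyloxy group, in which the oxygen links C3 to a silicon bearing three methyl groups. C6 carries one hydrogen besides its two carbon neighbours. C7 has two hydrogens, and its fourth bond goes to boron. B5 carries two methyl groups besides C7, and no atom in the molecule has a formal charge. The boron has to pass from one end of the three-carbon chain to the other: it leaves C7 and attaches to C3, the carbon that holds the oxygen. Two further bonds change with it. C7-C6 rises to a double bond and C6-C3 drops to a single bond. The trimethylsilyloxy group stays on C3, and the two methyl groups stay on B5. The product, `[CH2:7]=[CH:6][C@H:3](O[Si](C)(C)C)[B:5](C)C`, is an isomer of the starting molecule. C3 now bears boron, oxygen, hydrogen and C6, four different groups, and is drawn as a stereocentre of one configuration, while C7 is now a methylene end with two hydrogens, doubly bonded to C6. Gas phase, electronic energies, barriers from the reactant at its lowest located minimum; the geometries come from B3LYP-D3(BJ)/def2-SVP. From B3LYP-D3(BJ)/def2-SVP to B3LYP-D3(BJ)/def2-TZVP this step's barrier goes from 17.8 kcal/mol to 19.2 kcal/mol: by +1.4 kcal/mol. Among the 87 steps of its class computed alike the median move is +2.2 kcal/mol; between +1.6 kcal/mol and +2.8 kcal/mol lie eight of ten: this step lies under the lower end of that span. A next step of this class computed alike: its barrier at B3LYP-D3(BJ)/def2-SVP plus the class's median, give or take 0.6 kcal/mol, is what to expect at B3LYP-D3(BJ)/def2-TZVP: it held in eight of ten or more of these steps. For this step the sum is 20.0 kcal/mol and the barrier at B3LYP-D3(BJ)/def2-TZVP 19.2 kcal/mol: 0.8 kcal/mol apart, outside the allowance; without the median added the miss is 1.4 kcal/mol; this step is itself among the 87 steps counted.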